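`CC(C)[C:4]#[N+:6][O-:3].C/[CH:7]=[CH:2]/C=O>>CC(C)[C:4]1=[N:6][O:3][C@@H:2](C=O)[C@@H:7]1C`

`CC(C)[C:4]#[N+:6][O-:3].C/[CH:7]=[CH:2]/Br>>CC(C)[C:4]1=[N:6][O:3][C@H:2](Br)[C@H:7]1C`

The pair shown is made of two reactions of a single class: from left to right as drawn, a 1,3-dipolar cycloaddition of a nitrile oxide to an alkene each time.

The formyl member carries a formyl group on C2 where the bromo member carries a bromine atom, and that is the single change between the two structures. On the left-hand side of each reaction stand two separate molecules: the nitrile oxide, with its isopropyl group on C4 and the chain C4, N6, O3, and an alkene whose double bond C7-C2 has a methyl group on C7 and the changed group on C2. The right-hand side of each reaction is one molecule, built on a five-membered ring of C4, N6, O3, C2 and C7. For both members two new bonds appear: C4-C7 forms and O3-C2 forms. C7-C2 drops to a single bond. C4-N6, a triple bond on the left-hand side, is a double bond on the right-hand side. The formal charges on N6 and O3 are gone from the right-hand side. The changed group sits directly on C2, one of the atoms whose bonds change. On the left-hand side C2 is an alkene carbon; on the right-hand side it is a ring carbon bonded to O3, with the formyl carbon or the bromine atom attached to it.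

Lower means further towards the negative; at 1.0 kcal/mol or less apart, two reaction energies are too close to call; one definition serves both members: right-hand side less left-hand side, taken between the separate, relaxed molecules of the two sides; only the level changes; the reaction energies stay electronic and in the gas phase; structures are not part of the comparison: reactants and products are those optimised at B3LYP-D3(BJ)/def2-SVP for both levels.

The formyl member has a reaction energy of -29.3 kcal/mol at B3LYP/def2-SVP, the bromo member one of -37.5 kcal/mol: a difference of 8.2 kcal/mol, and the bromo member lies lower.

At B3LYP-D3(BJ)/def2-SVP the reaction energy of the formyl member is -37.1 kcal/mol and that of the bromo member -45.6 kcal/mol; the bromo member's reaction energy is the lower of the two, by 8.5 kcal/mol.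

Subtracting the formyl member's reaction energy from the bromo member's gives the energy of a formal exchange: the bromo member's reaction forwards, the formyl member's backwards.

Between B3LYP/def2-SVP and B3LYP-D3(BJ)/def2-SVP the shifts in reaction energy are -7.8 kcal/mol for the formyl member, -8.1 kcal/mol for the bromo member; with its sign, the difference is -8.2 kcal/mol before and -8.5 kcal/mol after the change, 0.3 kcal/mol apart.

For 865 pairs from 961 reactions of the class, a reaction energy shifts by 7.4 kcal/mol in the median, a difference by 0.6 kcal/mol (sizes only); eight in ten differences change by 1.3 kcal/mol at most; a lower member can be named at B3LYP/def2-SVP in 597 pairs: at B3LYP-D3(BJ)/def2-SVP the same member is lower in 528, the other in 8, and the call is too close in 61; this pair was itself counted.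

For one more pair from the class, carry the difference at B3LYP/def2-SVP over unchanged; eight times out of ten the difference at B3LYP-D3(BJ)/def2-SVP lies within 1.3 kcal/mol of that; the lower member stays the lower in 528 of 597 pairs that can be ranked; the 0.6 kcal/mol of a difference compares with 7.4 kcal/mol for a reaction energy on its own: at least double; the 1.3 kcal/mol reflects how the differences scatter, not how accurate either level is.

This pair's own difference changes by 0.3 kcal/mol between the two settings, within the rule's 1.3 kcal/mol; and the bromo member keeps the lower reaction energy from B3LYP/def2-SVP to B3LYP-D3(BJ)/def2-SVP.

How often such an estimate holds was counted on some computed cases of the class; for further cases it may hold less often.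

With the geometries unchanged, a better level, ωB97M-V/def2-TZVP, gives reaction energies of -44.2 kcal/mol for the formyl member and -51.7 kcal/mol for the bromo member.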